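In `[cH:5]1[cH:6][n:4][n:7][cH:11][n:8]1.C/[CH:9]=[CH:3]/C>>C[C@@H:9]1[C@@H:6]2[CH:5]=[N:8][C@@H:11]([N:7]=[N:4]2)[C@H:3]1C`, C6-C9 and C11-C3 are the bonds to be made, and C9-C3 drops to a single bond. The step drawn here, read from left to right, is a Diels-Alder reaction of an azine with an alkene. The azine on the left side, `[cH:5]1[cH:6][n:4][n:7][cH:11][n:8]1`, is a six-membered ring of three carbons and three nitrogens, running C5, C6, N4, N7, C11, N8 and back to C5. The reacting atoms of this ring are C6 and C11, each of which carries one hydrogen; they are linked through N4 and N7 on one side and through C5 and N8 on the other. The alkene, `C/[CH:9]=[CH:3]/C`, is a chain of four carbons with the double bond C9-C3 at its centre. C9 and C3 each carry one hydrogen and one methyl group, and the two methyl groups are drawn trans across that double bond. The right side, `C[C@@H:3]1[C@H:11]2[N:8]=[CH:5][C@H:6]([N:4]=[N:7]2)[C@H:9]1C`, is one bicyclic molecule with C6 and C11 as bridgeheads, joined by three bridges of two atoms each: N4-N7, C5-N8 and C9-C3. N4-N7 rises to a double bond, and C5-N8 rises to a double bond. C6-N4, N7-C11, C5-C6 and C11-N8 each drop to a single bond. C6, C11, C9 and C3 are all stereocentres as drawn in the product. Electronic energies in the gas phase are used throughout; the geometries come from B3LYP-D3(BJ)/def2-SVP and stay the same at both levels; each reaction energy is taken between the separate, relaxed molecules of the two sides. For this step the calculation gives a reaction energy of -14.9 kcal/mol at B3LYP-D3(BJ)/def2-SVP and of -19.0 kcal/mol at ωB97M-V/def2-TZVP: the reaction energy shifts by -4.1 kcal/mol. Among the 586 steps counted for this class, the shift has its median at -3.8 kcal/mol; -5.1 kcal/mol to -2.7 kcal/mol holds eight of ten; among those counted, this step lies inside that span. With a further step of this class in hand, take 3.8 kcal/mol off its reaction energy at B3LYP-D3(BJ)/def2-SVP to estimate the one at ωB97M-V/def2-TZVP; 1.3 kcal/mol is the margin (how far that span reaches from its median); such a margin covers the move from one level to the other and says nothing of the error left at the second. Applied to this step, the rule turns -14.9 kcal/mol into -18.7 kcal/mol (less 3.8 kcal/mol); at ωB97M-V/def2-TZVP the calculation gives -19.0 kcal/mol; the two values lie 0.3 kcal/mol apart, inside the margin.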